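The bonds to be made and broken stand in `CC(=O)OC[S@@:5](=O)[O:2][CH2:6][C:7]#[CH:3]>>CC(=O)OC[S@:5](=O)([CH:3]=[C:7]=[CH2:6])=[O:2]`. C3-S5 forms. C6-O2 breaks. The step drawn here, read from left to right, is a [2,3] rearrangement of a propargyl sulfinate to an allenyl sulfone. The reactant, `[CH:3]#[C:7][CH2:6][O:2][S@:5](=O)COC(C)=O`, has sulfur S5 drawn as a stereocentre with three substituents: a doubly bonded oxygen that carries no label, the singly bonded O2, and the methylene carbon of an acetoxymethyl group. O2 links S5 to the methylene carbon C6, and C6 is attached to C7 of a terminal alkyne, whose other carbon, C3, bears one hydrogen. In the product, `[CH2:6]=[C:7]=[CH:3][S:5](=O)(=[O:2])COC(C)=O`, S5 carries four substituents: two doubly bonded oxygens, one of them O2, the methylene carbon of the acetoxymethyl group, and C3. The atoms C3, C7 and C6 make up an allene, with C3 bearing S5 and one hydrogen, and C6 a terminal methylene. C3-C7, a triple bond in the reactant, is a double bond in the product; C7-C6 and O2-S5, single bonds in the reactant, are double bonds there. At the saddle point, the reacting atoms S5, O2, C6, C7 and C3 form a ring of five atoms. All barriers rest on electronic energies from B3LYP-D3(BJ)/def2-SVP; the geometries are those optimised in the gas phase, and a solvent model enters by single-point energies on them; barriers are heights above the reactant at its lowest located minimum. For this step the calculation gives a barrier of 33.6 kcal/mol in the gas phase and of 32.2 kcal/mol in a conductor-like polarizable continuum model of toluene: the change of medium shifts the barrier by -1.4 kcal/mol. Across the 79 steps counted in this class, the median of the shifts is -1.0 kcal/mol, and -1.6 kcal/mol to -0.7 kcal/mol is the span of eight in ten; this step belongs to those counted and lies within that span. Turning to a further step of this class, take 1.0 kcal/mol off the value in the gas phase, and the result estimates that step's barrier in the conductor-like model of toluene; the margin on that is 0.6 kcal/mol, the span's greatest distance from the median; the margin is on the shift alone, not on how true the continuum model is; with 0.6 kcal/mol of margin on 1.0 kcal/mol, eight cases of ten share the sign of the shift, while its size runs from -1.6 kcal/mol to -0.7 kcal/mol. Worked through for this step, 33.6 kcal/mol less 1.0 kcal/mol equals 32.6 kcal/mol; the barrier computed in the conductor-like model of toluene is 32.2 kcal/mol, and that leaves 0.4 kcal/mol, inside the margin; had nothing been taken off, 1.4 kcal/mol would lie between the two. Oxidised sulfur needs a larger basis than def2-SVP. On the same geometries the more reliable ωB97M-V/def2-TZVP gives this step a gas-phase barrier of 26.9 kcal/mol.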